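Let us start with what stands on the board. The diene `Cl[C:2]1=[CH:6]CC[CH:9]=[CH:5]1` is a six-membered ring with two double bonds, and its chlorine sits on C2, one of the two inner diene carbons. C6 and C9 are the diene ends, each joined to a ring methylene. The alkene `[CH2:1]=[CH:4][N+](=O)[O-]` carries its nitro group on C4, while C1 is a plain methylene end. Two bonds form, C6-C1 and C9-C4. C6-C2, C5-C9 and C1-C4 each drop to a single bond, and C2-C5 rises to a double bond. The reacting atoms make a ring of six at the endo transition state, and we arrive at the bicycle `O=[N+]([O-])[C@@H]1C[C@H]2CC[C@@H]1C=C2Cl`.

What would one say without a computer? The forecaster reasoned that the ring keeps the diene ready to react, so that nothing should be paid for turning it into shape. It thought the nitro group pulls density out of the alkene, and it expected the chlorine to change little. The forecaster concluded that the barrier should be low. For the reaction energy, the forecaster argued that trading two pi bonds for two sigma bonds should release much energy, and it expected the bicyclic frame and the lost conjugation of the nitroalkene to take some of that back.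

Now we need a convention: energies are given in electronic energy at ωB97M-V/def2-TZVP//B3LYP-D3(BJ)/def2-SVP in the gas phase, unless something else is named, and a barrier is counted from the separated molecules. For the climb to the saddle point the calculation gives a 14.5 kcal/mol barrier in electronic energy above the separated molecules at ωB97M-V/def2-TZVP//B3LYP-D3(BJ)/def2-SVP in the gas phase. The blind forecast of 15.0 kcal/mol for the barrier in electronic energy above the separated molecules at ωB97M-V/def2-TZVP//B3LYP-D3(BJ)/def2-SVP in the gas phase was 0.5 kcal/mol too high, which counts as a hit. Across the whole step we get a reaction energy in electronic energy between the separate, relaxed molecules of the two sides at ωB97M-V/def2-TZVP//B3LYP-D3(BJ)/def2-SVP in the gas phase that comes to -43.5 kcal/mol. On that quantity, the blind forecast of -36.0 kcal/mol for the reaction energy in electronic energy between the separate, relaxed molecules of the two sides at ωB97M-V/def2-TZVP//B3LYP-D3(BJ)/def2-SVP in the gas phase was 7.5 kcal/mol too high.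

From where do we count? Starting at the other zero, the same saddle point shows a 20.2 kcal/mol barrier in electronic energy above the complex of the two partners at ωB97M-V/def2-TZVP//B3LYP-D3(BJ)/def2-SVP in the gas phase. At the geometry's own level, counted from the complex of the two partners the barrier in electronic energy at B3LYP-D3(BJ)/def2-SVP in the gas phase is 8.4 kcal/mol higher than counted from the separated molecules. Keep basis-set superposition in mind: with a double-zeta basis, partners that sit close use each other's basis functions, so the complex and the saddle point both come out a few kcal/mol too low relative to the separated molecules.

Next we keep the geometries and change the level: with the saddle point and the minima on both sides kept as optimised at B3LYP-D3(BJ)/def2-SVP, the barrier in electronic energy above the separated molecules in the gas phase comes to 6.5 kcal/mol at B3LYP-D3(BJ)/def2-SVP, 11.1 kcal/mol at B3LYP-D3(BJ)/def2-TZVP, 11.8 kcal/mol at ωB97X-D/def2-SVP, 15.8 kcal/mol at ωB97X-D/def2-TZVP and 14.5 kcal/mol at ωB97M-V/def2-TZVP. Against the geometry's own level, in electronic energy in the gas phase, the change from B3LYP-D3(BJ)/def2-SVP to B3LYP-D3(BJ)/def2-TZVP//B3LYP-D3(BJ)/def2-SVP raises the barrier, counted from the separated molecules, by 4.5 kcal/mol. With the other functional, in electronic energy in the gas phase, the change from B3LYP-D3(BJ)/def2-SVP to ωB97X-D/def2-SVP//B3LYP-D3(BJ)/def2-SVP raises the barrier, counted from the separated molecules, by 5.2 kcal/mol. Finally, in electronic energy in the gas phase, the change from B3LYP-D3(BJ)/def2-SVP to ωB97X-D/def2-TZVP//B3LYP-D3(BJ)/def2-SVP raises the barrier, counted from the separated molecules, by 9.3 kcal/mol.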